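Bonds to make in `C[N+:5](=[CH2:4])[N-:1]C(=O)C(F)(F)F.Brc1ccc([C:3]#[CH:6])cc1>>C[N:5]1[CH2:4][CH:6]=[C:3](c2ccc(Br)cc2)[N:1]1C(=O)C(F)(F)F`: C4-C6 and N1-C3. No bond is drawn as breaking outright. C4-N5 drops to a single bond, and C6-C3 goes from a triple to a double bond.

Reading the left side: the methylene carbon C4 is double-bonded to N5, which carries the plus charge and a methyl group. N1 carries the minus charge and the trifluoroacetyl group. On the alkyne, C3 bears the bromophenyl ring and C6 bears the hydrogen. So C4 ends up on the terminal carbon, N1 ends up on the aryl-bearing carbon, and a five-membered ring closes in the product, made of N1, N5, C4, C6 and C3.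

The step drawn here, read from left to right, is a 1,3-dipolar cycloaddition of an azomethine imine to an alkyne.

The saddle point and the minima on both sides were optimised at B3LYP-D3(BJ)/def2-SVP, in gas phase. Every other level in these notes is a single point on those geometries. How high is the barrier at the geometry's own level, how much energy does the step release, and what does each other level give for those two quantities?

Unless something else is named, an energy here is an electronic energy at B3LYP-D3(BJ)/def2-SVP in the gas phase and a barrier is counted from the separated molecules. For the starting level, the calculation gives a barrier of 4.5 kcal/mol at B3LYP-D3(BJ)/def2-SVP in the gas phase, in electronic energy, above the separated molecules. The step as a whole comes out with a -59.7 kcal/mol reaction energy at B3LYP-D3(BJ)/def2-SVP in the gas phase, in electronic energy, between the separate, relaxed molecules of the two sides.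

Next, the same basis set with the dispersion term left out. This single point carries a barrier of 13.7 kcal/mol at B3LYP/def2-SVP//B3LYP-D3(BJ)/def2-SVP in the gas phase, in electronic energy, above the separated molecules. Beside it stands a -50.2 kcal/mol reaction energy at B3LYP/def2-SVP//B3LYP-D3(BJ)/def2-SVP in the gas phase, in electronic energy, between the separate, relaxed molecules of the two sides. At B3LYP-D3(BJ)/def2-SVP, in electronic energy, the D3(BJ) dispersion term lowers the barrier, counted from the separated molecules, by 9.2 kcal/mol.

Now the dispersion term goes back in and the basis set changes. Here the barrier entry is a barrier of 3.2 kcal/mol at B3LYP-D3(BJ)/6-31G(d)//B3LYP-D3(BJ)/def2-SVP in the gas phase, in electronic energy, above the separated molecules. The step comes with a -60.3 kcal/mol reaction energy at B3LYP-D3(BJ)/6-31G(d)//B3LYP-D3(BJ)/def2-SVP in the gas phase, in electronic energy, between the separate, relaxed molecules of the two sides. Going from B3LYP-D3(BJ)/def2-SVP to B3LYP-D3(BJ)/6-31G(d)//B3LYP-D3(BJ)/def2-SVP, in electronic energy in the gas phase, lowers the barrier, counted from the separated molecules, by 1.3 kcal/mol.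

Same basis set, another functional. My note for this one is a barrier of 9.2 kcal/mol at M06-2X/6-31G(d)//B3LYP-D3(BJ)/def2-SVP in the gas phase, in electronic energy, above the separated molecules. For the whole step I write down a -63.0 kcal/mol reaction energy at M06-2X/6-31G(d)//B3LYP-D3(BJ)/def2-SVP in the gas phase, in electronic energy, between the separate, relaxed molecules of the two sides. Going from B3LYP-D3(BJ)/def2-SVP to M06-2X/6-31G(d)//B3LYP-D3(BJ)/def2-SVP, in electronic energy in the gas phase, raises the barrier, counted from the separated molecules, by 4.7 kcal/mol.

Two levels remain, and they share a basis set. One of them, on those same geometries, carries a barrier of 7.9 kcal/mol at PBE0-D3(BJ)/def2-TZVP//B3LYP-D3(BJ)/def2-SVP in the gas phase, in electronic energy, above the separated molecules. With it goes a -60.7 kcal/mol reaction energy at PBE0-D3(BJ)/def2-TZVP//B3LYP-D3(BJ)/def2-SVP in the gas phase, in electronic energy, between the separate, relaxed molecules of the two sides. Going from B3LYP-D3(BJ)/def2-SVP to PBE0-D3(BJ)/def2-TZVP//B3LYP-D3(BJ)/def2-SVP, in electronic energy in the gas phase, raises the barrier, counted from the separated molecules, by 3.4 kcal/mol.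

The last single point has a barrier of 12.2 kcal/mol at ωB97M-V/def2-TZVP//B3LYP-D3(BJ)/def2-SVP in the gas phase, in electronic energy, above the separated molecules. Its partner number is a -58.4 kcal/mol reaction energy at ωB97M-V/def2-TZVP//B3LYP-D3(BJ)/def2-SVP in the gas phase, in electronic energy, between the separate, relaxed molecules of the two sides. Going from B3LYP-D3(BJ)/def2-SVP to ωB97M-V/def2-TZVP//B3LYP-D3(BJ)/def2-SVP, in electronic energy in the gas phase, raises the barrier, counted from the separated molecules, by 7.7 kcal/mol.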